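One bond has to be made and one broken in `COC[C:4]1=[CH:5][CH:9]=[CH:6][C@H:7]1[B:3](C)C>>COC[C:4]1=[CH:7][C@H:6]([B:3](C)C)[CH:9]=[CH:5]1`: B3-C6 forms and B3-C7 breaks. As drawn, from left to right, this step is a [1,5]-sigmatropic shift of a boryl group around a cyclopentadiene ring. The reactant has a five-membered carbon ring, with C4, C5, C9, C6 and C7 in drawn sequence. Its two ring double bonds are C5-C4 and C6-C9, linked by the single bond C9-C5. C7 stands between C6 and C4 and is the one ring carbon with four single bonds: to C6, to C4, to a hydrogen and to boron. B3 has three carbon neighbours, C7 and two methyl groups, and carries no formal charge. C5, C9 and C6 each bear one hydrogen. C4 bears no hydrogen; its substituent is a methoxymethyl group, attached through the methylene carbon, and this ether side chain appears unchanged on both sides of the reaction. C7 has two ring neighbours, and boron ends up on C6, the one bearing a hydrogen, and on neither C4 nor any other ring atom. As B3-C7 is lost, C7-C4 rises to a double bond and C5-C4 drops to a single bond. Across the far side of the ring, C9-C5 rises to a double bond and C6-C9 drops to a single bond. In the product, C6 is the ring carbon with four single bonds, bearing a hydrogen and the dimethylboryl group, while C7 is a doubly bonded ring carbon with one hydrogen. C7 in the reactant and C6 in the product are each drawn with a defined configuration. Gas phase, electronic energies, barriers from the reactant at its lowest located minimum; the geometries come from B3LYP-D3(BJ)/def2-SVP. This step's barrier is 6.4 kcal/mol at B3LYP-D3(BJ)/def2-SVP and 6.5 kcal/mol at B3LYP-D3(BJ)/def2-TZVP: it moves by +0.1 kcal/mol. The class's own record, 38 steps computed alike: a median move of +0.7 kcal/mol, eight of ten from +0.3 kcal/mol to +0.9 kcal/mol: this step lies under the lower end of that span. What to allow for on a next step of this class computed alike: 0.4 kcal/mol around the barrier at B3LYP-D3(BJ)/def2-SVP with the class's median added, as in eight of ten or more of these steps. For this step the sum did not come within the allowance: 7.1 kcal/mol, 0.6 kcal/mol from its barrier at B3LYP-D3(BJ)/def2-TZVP; with nothing added the two barriers lie 0.1 kcal/mol apart; this step is one of the 38 steps counted.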